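In the reaction `C[N+:8]([C-:1](c1ccc(F)cc1)[CH:3]=[CH2:9])=[CH2:7]>>C[N:8]1[C:1](c2ccc(F)cc2)=[CH:3][CH2:9][CH2:7]1`, C1 carries a fluorophenyl group, with the fluorine para to the aromatic carbon attached to C1, and C1 is also joined to C3 of a vinyl group whose terminal methylene is C9. N8 carries a methyl group, is singly bonded to C1 and is double-bonded to C7, a methylene carbon with two hydrogens and nothing else on it. C3 bears one hydrogen, and C9 bears two. The formal charges stand as drawn: plus on N8 and minus on C1. The reacting atoms form an open chain that runs C7, N8, C1, C3, C9, and each end of that chain is a methylene carbon. The product is a neutral five-membered ring of one nitrogen and four carbons. The step drawn here, read from left to right, is a 1,5-electrocyclisation of a C-vinyl azomethine ylide.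

Between the two drawn structures, one new bond appears: C7-C9 forms, and it joins the two methylene ends of the chain. This closes the ring. At one end of the new bond, C7 stands next to N8 and its methyl group. At the other end, C9 stands next to C3, which links it to the substituted carbon C1. The remaining changes lie inside the chain. C1-C3 rises to a double bond. N8-C7 drops to a single bond. C3-C9 drops to a single bond. In the product, N8 is a neutral ring nitrogen that keeps its methyl group and is bonded to C1 and C7. C1 keeps the fluorophenyl group and now stands at one end of the ring's double bond, with C3 and its single hydrogen at the other end. C7 and C9 are two adjacent methylene groups of the ring, each with the two hydrogens it carried as drawn in the reactant. Reactant and product are isomers: every atom of the one stands in the other, every hydrogen stays on its carbon, and both formal charges are gone from the drawing.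

A bond's progress is the share made of its change in Wiberg bond order from end to end of the path; the energies, electronic, in the gas phase, at B3LYP-D3(BJ)/def2-SVP, count from the minimum at the reactant end of the path. 8.1 kcal/mol up to the saddle point, -41.3 kcal/mol from end to end of the path. The saddle point has C7-C9 at 2.45 Å (bond order 0.42). The forming bond has come 31% of its way at the saddle point; the 95 steps of its class computed alike show a median of 31%, eight of ten between 30% and 33%: this step lies at that median. Up to a reaction energy of -40.9 kcal/mol, their median, these steps make up the more downhill half, with saddle points at a median of 31%; the other half at 32%: within a point of each other: in this class the two halves do not part; this step is of the more downhill half. Three classes computed alike, in the order of their median reaction energies, each with that median and with the median of how far the bonds have come at its saddle points: this step's class, 95 steps: -40.9 kcal/mol, 31%; a [2+2] cycloaddition of a ketene with a carbonyl compound to a beta-lactone, 376 steps: -30.4 kcal/mol, 34%; a 1,3-dipolar cycloaddition of nitrous oxide to an alkene, 76 steps: +0.9 kcal/mol, 42%. In this step's class the bonds have come within 2 points of the class's median in eight of ten or more of the steps: so much to allow for on a next step of the class. At the more reliable ωB97M-V/def2-TZVP the median reaction energy for the 1,3-dipolar cycloaddition of nitrous oxide to an alkene would be about -5 kcal/mol in place of +0.9 kcal/mol, so over half of the steps counted for it are downhill, not uphill.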